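Two bonds have to be made in `[CH:5]#[N+:8][CH2-:2].CCO[C:3]1=[CH:1]CCC1>>CCO[C@@:3]12CCC[C@@H:1]1[CH:5]=[N:8][CH2:2]2`: C5-C1 and C2-C3. The drawn double bond C1-C3 drops to a single bond, and no atom leaves either molecule. As drawn, from left to right, this step is a 1,3-dipolar cycloaddition of a nitrile ylide to an alkene. Reading the left side, C5 is the carbon with one hydrogen on the triple bond to N8, and C2 is the methylene end on the other side of that nitrogen. On the alkene `CCO[C:3]1=[CH:1]CCC1`, C3 carries the ethoxy group and C1 is the ring carbon with one hydrogen. The product `CCO[C@@:3]12CCC[C@@H:1]1[CH:5]=[N:8][CH2:2]2` has two five-membered rings that share one bond. The ethoxy group ends on C3, one carbon of that shared bond, and N8 stands in the new ring with a double bond to C5.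

A synthetic chemist wants a height for the climb and a feel for how much that height depends on the method. How high is the barrier to making C5-C1 and C2-C3? What reaction energy comes with it? What do other levels say about this one saddle point?

The saddle point and the minima on both sides were optimised at B3LYP-D3(BJ)/def2-SVP in the gas phase, and every other level here is a single point on those structures. Here the level is B3LYP-D3(BJ)/def2-SVP in the gas phase, energies are told in electronic energy and a barrier is measured from the separated molecules, save where something else is named. For the climb, the calculation finds a barrier of 10.5 kcal/mol in electronic energy above the separated molecules at B3LYP-D3(BJ)/def2-SVP in the gas phase. The step as a whole comes with a -65.4 kcal/mol reaction energy in electronic energy between the separate, relaxed molecules of the two sides at B3LYP-D3(BJ)/def2-SVP in the gas phase.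

Take the basis set next. A single point with the other basis set yields a barrier of 8.9 kcal/mol in electronic energy above the separated molecules at B3LYP-D3(BJ)/6-31G(d)//B3LYP-D3(BJ)/def2-SVP in the gas phase. The step as a whole then carries a -69.2 kcal/mol reaction energy in electronic energy between the separate, relaxed molecules of the two sides at B3LYP-D3(BJ)/6-31G(d)//B3LYP-D3(BJ)/def2-SVP in the gas phase. With B3LYP-D3(BJ)/def2-SVP as the reference, B3LYP-D3(BJ)/6-31G(d)//B3LYP-D3(BJ)/def2-SVP gives a barrier, counted from the separated molecules, that is 1.6 kcal/mol lower, in electronic energy in the gas phase.

The next two levels change functional and basis set at once. What does M06-2X/def2-TZVP make of this saddle point? It returns a barrier of 14.1 kcal/mol in electronic energy above the separated molecules at M06-2X/def2-TZVP//B3LYP-D3(BJ)/def2-SVP in the gas phase. For the whole step it returns a -68.4 kcal/mol reaction energy in electronic energy between the separate, relaxed molecules of the two sides at M06-2X/def2-TZVP//B3LYP-D3(BJ)/def2-SVP in the gas phase. With B3LYP-D3(BJ)/def2-SVP as the reference, M06-2X/def2-TZVP//B3LYP-D3(BJ)/def2-SVP gives a barrier, counted from the separated molecules, that is 3.6 kcal/mol higher, in electronic energy in the gas phase.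

That leaves ωB97X-D/def2-TZVP. This single point yields a barrier of 15.4 kcal/mol in electronic energy above the separated molecules at ωB97X-D/def2-TZVP//B3LYP-D3(BJ)/def2-SVP in the gas phase. The whole step stands at a -70.2 kcal/mol reaction energy in electronic energy between the separate, relaxed molecules of the two sides at ωB97X-D/def2-TZVP//B3LYP-D3(BJ)/def2-SVP in the gas phase. With B3LYP-D3(BJ)/def2-SVP as the reference, ωB97X-D/def2-TZVP//B3LYP-D3(BJ)/def2-SVP gives a barrier, counted from the separated molecules, that is 4.9 kcal/mol higher, in electronic energy in the gas phase.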